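`[CH:2]#[N+:6][CH2-:9].C=CC(=O)[CH:4]=[CH2:7]`

I start with the bonds. C2-C4 forms. C9-C7 forms. That joins `[CH:2]#[N+:6][CH2-:9]` to one vinyl end of `C=CC(=O)[CH:4]=[CH2:7]`, and the product `C=CC(=O)[C@H:4]1[CH:2]=[N:6][CH2:9][CH2:7]1` carries a five-membered ring. C4-C7 drops to a single bond, and C2-N6 drops from a triple to a double bond. The other vinyl group and the carbonyl group stay as drawn. At the saddle point the carbonyl group is s-cis to the reacting C4-C7 double bond.

What is open? How high is the barrier? And which number do I mean when I say that word? One saddle point, several correct answers. I fix a convention now: energies are given in electronic energy at ωB97M-V/def2-TZVP//B3LYP-D3(BJ)/def2-SVP in the gas phase, unless something else is named, and a barrier is counted from the separated molecules.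

In that convention the calculation finds a -0.2 kcal/mol barrier in electronic energy above the separated molecules at ωB97M-V/def2-TZVP//B3LYP-D3(BJ)/def2-SVP in the gas phase. That is my reference value.

Now I walk through the kinds of energy, one at a time. With vibrations in their ground state I get a 1.6 kcal/mol barrier in electronic energy with zero-point energy above the separated molecules at ωB97M-V/def2-TZVP//B3LYP-D3(BJ)/def2-SVP in the gas phase. Next comes a 0.8 kcal/mol barrier in enthalpy above the separated molecules at ωB97M-V/def2-TZVP//B3LYP-D3(BJ)/def2-SVP in the gas phase. On the way to that kind, going from electronic energy to enthalpy at B3LYP-D3(BJ)/def2-SVP in the gas phase moves the barrier, counted from the separated molecules, by 1.0 kcal/mol, which counts as about the same.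

Then free energy. The computed value is a 12.9 kcal/mol barrier in free energy (harmonic, 1 atm) above the separated molecules at ωB97M-V/def2-TZVP//B3LYP-D3(BJ)/def2-SVP in the gas phase. As for the size of this move, going from electronic energy to free energy (harmonic, 1 atm) at B3LYP-D3(BJ)/def2-SVP in the gas phase raises the barrier, counted from the separated molecules, by 13.0 kcal/mol.

How are the soft vibrations handled? After Grimme, each vibration's entropy is placed between that of a harmonic oscillator and that of a free rotor, the softer the vibration the closer to the rotor, while zero-point energy and enthalpy stay harmonic. With that treatment the saddle point stands at a 13.3 kcal/mol barrier in free energy (low modes after Grimme, 1 atm) above the separated molecules at ωB97M-V/def2-TZVP//B3LYP-D3(BJ)/def2-SVP in the gas phase.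

Now the level of theory. Same geometries, other levels. Side by side, on the geometries optimised at B3LYP-D3(BJ)/def2-SVP, the saddle point's and those of the minima on both sides, the barrier in electronic energy above the separated molecules in the gas phase comes to -2.8 kcal/mol at B3LYP-D3(BJ)/def2-SVP, -1.6 kcal/mol at B3LYP-D3(BJ)/def2-TZVP, -4.0 kcal/mol at PBE0-D3(BJ)/def2-SVP and -0.2 kcal/mol at ωB97M-V/def2-TZVP. Against the geometry's own level, in electronic energy in the gas phase, the change from B3LYP-D3(BJ)/def2-SVP to B3LYP-D3(BJ)/def2-TZVP//B3LYP-D3(BJ)/def2-SVP raises the barrier, counted from the separated molecules, by 1.2 kcal/mol. With the other functional, in electronic energy in the gas phase, the change from B3LYP-D3(BJ)/def2-SVP to PBE0-D3(BJ)/def2-SVP//B3LYP-D3(BJ)/def2-SVP lowers the barrier, counted from the separated molecules, by 1.2 kcal/mol.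

One setting is left, the standard state. Harmonic modes give an 11.0 kcal/mol barrier in free energy (harmonic, 1 M) above the separated molecules at ωB97M-V/def2-TZVP//B3LYP-D3(BJ)/def2-SVP in the gas phase. With the Grimme treatment I arrive at an 11.4 kcal/mol barrier in free energy (low modes after Grimme, 1 M) above the separated molecules at ωB97M-V/def2-TZVP//B3LYP-D3(BJ)/def2-SVP in the gas phase.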